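A: Start with `C1COC([C:4]2=[CH:6][C@@H:3]3CC[C@H:8]2[C:7]3=[O:1])O1`. The carbonyl carbon C7, bearing O1, is a one-atom bridge between the bridgeheads C3 and C8. The same bridgeheads are joined through the alkene carbons C6 and C4, and through a saturated bridge of two carbons. C4, the neighbour of C8, carries the dioxolane ring.

B: And the products?

A: `[C-:7]#[O+:1]` and the diene `[CH:3]1=[CH:6][C:4](C2OCCO2)=[CH:8]CC1`. C3-C7 breaks and C8-C7 breaks. C3-C6 rises to a double bond, C4-C8 rises to a double bond, C7-O1 rises to a triple bond, and C6-C4 drops to a single bond. C7 leaves with O1.

B: What would one expect from the drawing alone?

A: The forecaster pictured a one-atom fragment leaving a diene unit. It reasoned that both bonds would stretch in a single event, so the path should have one stage and no intermediate.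

B: And the height of the climb?

A: The forecaster judged the step to be strongly downhill. It reasoned that the carbonyl group would need little reorganisation on its way to the departing molecule. The forecaster concluded that the barrier should be low and that the transition state should be early.

B: The substituent sits on one side only. Did the forecaster see a bias there?

A: The forecaster argued that loosening C3-C7 would spread the developing electron density over C3, C6 and C4. It thought that the oxygen-bearing group at that terminus would stabilise it. It expected C3-C7 to change before C8-C7.

B: Then follow the path. Conventions, please.

A: For all that comes, energies are given in electronic energy at B3LYP-D3(BJ)/def2-SVP in the gas phase, unless something else is named, and a barrier is counted from the minimum at the reactant end of the path. Also, the bond orders are of Wiberg's kind, in the IAO basis.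

B: Where do the two bonds to C7 stand at the start of the stretch?

A: 2% into the stretch of the path in which the bonds change, the electronic energy at B3LYP-D3(BJ)/def2-SVP in the gas phase stands at 7.7 kcal/mol above the minimum at the reactant end of the path; C3-C7 is 1.67 Å long (bond order 0.84), C8-C7 is 1.62 Å long (0.87).

B: Where is the top, and how high is it?

A: The transition state lies at 47% of the stretch of the path in which the bonds change. The calculation finds a barrier of 32.2 kcal/mol in electronic energy above the minimum at the reactant end of the path at B3LYP-D3(BJ)/def2-SVP in the gas phase. On the same geometries, the second method yields a barrier of 36.6 kcal/mol in electronic energy above the minimum at the reactant end of the path at ωB97M-V/def2-TZVP//B3LYP-D3(BJ)/def2-SVP in the gas phase.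

B: So, the height.

A: The blind forecast of 17.0 kcal/mol for the barrier in electronic energy above the minimum at the reactant end of the path at B3LYP-D3(BJ)/def2-SVP in the gas phase came out 15.2 kcal/mol too low.

B: What of the position of the top?

A: Here the blind forecast that the transition state would be early does not hold: judged by how far the bond changes have come, the transition state is central.

B: Look next at the far side, where C7 is moving off with O1. What remains of its two bonds there?

A: 75% into the stretch of the path in which the bonds change, the electronic energy at B3LYP-D3(BJ)/def2-SVP in the gas phase stands at 25.0 kcal/mol above the minimum at the reactant end of the path; C3-C7 is 2.41 Å long (bond order 0.13), C8-C7 is 2.37 Å long (0.15).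

B: Is there a second event anywhere along the way?

A: As for the shape of the path, the blind forecast that the path would run in one stage holds: the path runs in one stage.

B: Last question: which of the two bonds goes when?

A: C3-C7 is half changed at 42% of the stretch of the path in which the bonds change, and C8-C7 is half changed at 44% of that stretch. On the sequence, the blind forecast that C3-C7 would change before C8-C7 along the path does not hold: along the path C3-C7 and C8-C7 change together.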